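The reactant end of the path holds a four-membered ring: `C[Si](C)(C)[C@H:8]1[C:1](=O)[CH:2]=[C:9]1c1ccco1`. The ring atoms are C1, C2, C9 and C8, in that order around the ring. C1 is the carbonyl carbon. C2 bears one hydrogen and is joined to C9 by the ring's double bond. C9 carries the furan ring as a substituent, attached through the furan carbon next to oxygen. C8 is a saturated carbon with one hydrogen and a trimethylsilyl group, and it closes the ring by its single bonds to C9 and C1.

The whole change, with the same labels on both sides, is this: `C[Si](C)(C)[C@H:8]1[C:1](=O)[CH:2]=[C:9]1c1ccco1>>C[Si](C)(C)/[CH:8]=[C:9](/c1ccco1)[CH:2]=[C:1]=O`.

The step drawn here, read from left to right, is an electrocyclic ring opening of a cyclobutenone to a vinylketene.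

Going through the two sides bond by bond, C1-C8 breaks, and the four-membered ring opens with it. C1-C2 rises to a double bond, so C1 on the right has double bonds to C2 and to oxygen. C9-C8 rises to a double bond, and C2-C9 drops to a single bond. The furan ring stays on C9 and the trimethylsilyl group stays on C8, on both sides of the arrow.

The path is told here along C1-C8, the bond that breaks. For the energies, barriers are counted from the minimum at the reactant end of the path; unless something else is named they are given in electronic energy, in the gas phase, at B3LYP-D3(BJ)/def2-SVP. For the bonds, by bond order is meant the Wiberg bond order in the IAO basis, by charge the IAO charge. The path has a single stage.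

At which place along the path is the change in C1-C8 halfway done? C1-C8 is half changed at 48% of the stretch of the path in which the bonds change.

What do the energy and the length of C1-C8 come to at the midpoint of that stretch? In the calculation, at 50% of the stretch of the path in which the bonds change the electronic energy at B3LYP-D3(BJ)/def2-SVP in the gas phase is 22.0 kcal/mol above the minimum at the reactant end of the path, with C1-C8 at 2.11 Å (bond order 0.46).

Where does the transition state lie? The transition state lies at 55% of the stretch of the path in which the bonds change. Judged by how far the bond changes have come, the transition state is central.

How high does it stand? The climb comes out as a barrier of 22.2 kcal/mol in electronic energy above the minimum at the reactant end of the path at B3LYP-D3(BJ)/def2-SVP in the gas phase. Beside it stands a barrier of 23.9 kcal/mol in electronic energy above the minimum at the reactant end of the path at ωB97M-V/def2-TZVP//B3LYP-D3(BJ)/def2-SVP in the gas phase.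

How much of C1-C8 remains on the far side of the transition state? At 98% of the stretch of the path in which the bonds change the electronic energy at B3LYP-D3(BJ)/def2-SVP in the gas phase is 13.6 kcal/mol above the minimum at the reactant end of the path, with C1-C8 at 2.58 Å (bond order 0.09). The point at 98% of that stretch is not the path's end: its energy stands 11.0 kcal/mol above the minimum at the product end of the path. The step carries a 2.6 kcal/mol reaction energy in electronic energy between the minima at the two ends of the path at B3LYP-D3(BJ)/def2-SVP in the gas phase.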